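Which bonds have to be made and broken when this nitrile sulfide meets this alkene, and what should I allow for in the barrier of the step?

Let us read the bonds straight off the reaction as drawn: `FC(F)[C:7]#[N+:3][S-:4].COC(=O)O[CH:2]=[C:6](C)C>>COC(=O)O[C@@H:2]1[C:7](C(F)F)=[N:3][S:4][C:6]1(C)C`. The step drawn here, read from left to right, is a 1,3-dipolar cycloaddition of a nitrile sulfide to an alkene.

Two bonds have to be made, C7-C2 and S4-C6. No drawn bond breaks outright. The bonds that give way keep a link between their atoms: C7-N3 drops to a double bond, and C2-C6 drops to a single bond.

Now look at each partner. The nitrile sulfide `FC(F)[C:7]#[N+:3][S-:4]` is a chain of three atoms, C7, N3 and S4. C7 bears a difluoromethyl group and is drawn triple-bonded to N3. N3 carries the formal positive charge, and S4, at the other end of the chain, carries the formal negative charge.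

The alkene `COC(=O)O[CH:2]=[C:6](C)C` has its double bond between C2 and C6, and its two ends differ. C2 bears one hydrogen and the oxygen of a methyl carbonate group, while C6 bears two methyl groups.

The ends of the chain join the ends of the alkene: C7 bonds to C2, and S4 bonds to C6. N3 gains no new partner and stays bonded to S4.

The product `COC(=O)O[C@@H:2]1[C:7](C(F)F)=[N:3][S:4][C:6]1(C)C` has a new five-membered ring made of C2, C7, N3, S4 and C6, and the formal charges are gone. C2 is now a drawn stereocentre with its hydrogen and carbonate oxygen, C7 keeps the difluoromethyl group, and C6 keeps the two methyl groups.

Geometries from B3LYP-D3(BJ)/def2-SVP; on them electronic energies in the gas phase, barriers from the separated molecules. +6.0 kcal/mol: by so much this step's barrier moves from B3LYP-D3(BJ)/def2-SVP, 3.1 kcal/mol, to ωB97M-V/def2-TZVP, 9.1 kcal/mol. The 453 steps of its class computed alike show +5.1 kcal/mol in the median for that change, eight of ten between +4.1 kcal/mol and +6.2 kcal/mol: this step lies inside that span. In eight of ten or more of these steps the class's median, added to the barrier at B3LYP-D3(BJ)/def2-SVP, gave the barrier at ωB97M-V/def2-TZVP to within 1.1 kcal/mol: on a next step of the class computed alike allow for that much. This step's own sum, 8.2 kcal/mol, misses its barrier at ωB97M-V/def2-TZVP by 0.9 kcal/mol: within the allowance.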